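Notes on `CO[C:7]1=[CH:8][C@H:4]2[O:10][C:5](=O)[C@@H:6]1[C:2](C)=[C:3]2C(F)(F)F>>CO[c:7]1[cH:8][cH:4][c:3](C(F)(F)F)[c:2](C)[cH:6]1.O=[C:5]=[O:10]`: two bonds have to break, C6-C5 and C4-O10, and the drawing has no new bond between atoms that were apart. The step drawn here, read from left to right, is a retro-Diels-Alder loss of carbon dioxide from the bicyclic adduct of a 2-pyrone and an alkyne.

The adduct has two bridgehead carbons, C4 and C6, each bearing one hydrogen, and three bridges of two atoms between them. One bridge is the lactone link: O10 is bonded to C4 and to C5, and C5 carries the carbonyl oxygen and is bonded to C6. The second bridge is C7 and C8: C7 bears the methoxy group and is bonded to C6, C8 bears a hydrogen and is bonded to C4, and C7-C8 is drawn double. The third bridge is C2 and C3: C2 bears the methyl group and is bonded to C6, C3 bears the trifluoromethyl group and is bonded to C4, and C2-C3 is drawn double. The lactone bridge leaves as `O=[C:5]=[O:10]`: O10-C5 gains double-bond character, and C5 now bears two doubly bonded oxygens. What is new in `CO[c:7]1[cH:8][cH:4][c:3](C(F)(F)F)[c:2](C)[cH:6]1` is the benzene ring over C2, C3, C4, C6, C7 and C8, with C4 and C6 now ring carbons bearing one hydrogen each. Around that ring, C6-C7, C6-C2, C8-C4 and C4-C3 gain double-bond character, and C7-C8 and C2-C3 drop from drawn double bonds to ring bonds of the benzene.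

The two barriers told here count from the reactant at its lowest located minimum; in this class one molecule passes through the saddle point; all at B3LYP-D3(BJ)/def2-SVP in the gas phase, the geometries and harmonic frequencies too. Zero-point energy is what a molecule's vibrations keep at absolute zero; a barrier takes in its change from starting point to saddle point. This step has an electronic barrier of 13.4 kcal/mol; with zero-point energy it stands at 11.6 kcal/mol: a correction of -1.8 kcal/mol. -1.7 kcal/mol is the median correction over 356 of the class's steps, and -1.9 kcal/mol to -1.5 kcal/mol holds four in five of them; the step told here lies inside that range. The rule to carry over: electronic barrier less 1.7 kcal/mol gives the barrier with zero-point energy, within 0.2 kcal/mol for at least four in five counted steps. Checked on this step itself: 11.7 kcal/mol from the rule, 11.6 kcal/mol from the calculation, a distance of 0.1 kcal/mol, inside the margin.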